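I begin with the groups around the reacting atoms in `c1cc(/C=N/c2cc(C(O)=O)c(O)cc2)ccc1/C=N/c1c[c:9]c(c(c1)C(=O)O)OC[CH:1]=[CH2:8]>>c1cc(ccc1/C=N/c1cc(c2[c:9](c1)[CH2:8][CH:1]CO2)C(=O)O)/C=N/c1cc(c(O)cc1)C(=O)O`. C9 is a ring carbon with an unpaired electron and no hydrogen. The ring carbon next to it bears an oxygen. That oxygen carries a methylene group, and the methylene group is joined to C1. C1 is double-bonded to the terminal carbon C8. One ring position further on sits a carboxylic acid group.

The step is a closure of a six-membered ring by an aryl radical at an allyl group.

I fix the bookkeeping now. One bond forms: C8-C9. Nothing breaks. C8-C1 becomes single. In the product the unpaired electron stands on C1, and the new ring runs through the oxygen.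

Two questions come next. How close are C8 and C9 in the transition structure? How much has the alkene bond changed there? I take the alkene bond in the reactant as my reference, with a C8-C1 separation of 1.32 Å in the path's first minimum. The saddle point has C8-C9 at 2.33 Å at the transition state and a C8-C1 distance of 1.34 Å in the transition state. The product has C8-C9 of length 1.51 Å at the path's product end and a C8-C1 distance of 1.49 Å at the path's product end.

Now I turn to the energies: gas-phase free energy (Grimme's treatment of low modes, at 298 K and 1 atm) is meant, counted from the minimum at the start of the path. Coordinates and energies were taken from a neural network potential, OrbMol v2.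

How high is the step? The computation returns a barrier that comes to 8.1 kcal/mol. And where does it finish? I note a -35.9 kcal/mol reaction energy between the two end minima. The barrier rests on a single starting conformer. The potential approximates ωB97M-V/def2-TZVPD.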